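A: What the forecaster could see was the drawn reaction, `NC(N)(N)[CH:6]([C-:9]=[NH2+:7])[OH:2]>>NC(N)(N)/[CH:6]=[C:9](/[OH:2])[NH2:7]`, the list of bonds that change, and the method and medium. What it could not see was any number from the calculation.

B: Then let us read the drawing ourselves. What does it show?

A: In the reactant `NC(N)(N)[CH:6]([OH:2])[C-:9]=[NH2+:7]` the hydroxyl oxygen O2 sits on C6, next to C9, which carries a formal negative charge and is drawn with a double bond to the positively charged N7. In the product `[NH2:7]/[C:9]([OH:2])=[CH:6]\C(N)(N)N` the oxygen sits on C9. C9-O2 forms and C6-O2 breaks. The three reacting atoms make a three-membered ring at the saddle point.

B: How did the forecaster reason toward the geometry?

A: The forecaster pictured O2 as a bridge partly bonded to both carbons at once. It reasoned that a stretching oxygen bond would give C6 a p orbital to overlap with the filled orbital on C9. The forecaster judged the product to be much more stable than the charge-separated reactant, and it expected a bridge close to symmetric. The forecaster concluded that the transition state would be central.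

B: And the height?

A: The forecaster thought that a shift of a heteroatom between neighbouring carbons in an anionic system would be orbitally awkward. It expected the neutralising of the charge on nitrogen and donation from the triaminomethyl group to ease the shift somewhat, but it was probably mistaken to take that group for a donor, since a saturated carbon keeps the group's nitrogen lone pairs out of conjugation with C6.

B: Geometry before energy, then. What does the bridge look like?

A: The calculation gives 1.90 Å for C9-O2 and 1.99 Å for C6-O2 at the transition state.

B: And the bonding in it? Say what the quantities mean.

A: A word on definitions: charges are IAO charges and bond orders are Wiberg bond orders in the IAO basis, at B3LYP-D3(BJ)/def2-SVP on the data set's geometries. The calculation finds a bond order of 0.50 for C9-O2 at the transition state and a bond order of 0.43 for C6-O2. On how far each has come: C9-O2 has made 44% of its change in bond order, and C6-O2 has made 60% of its change in bond order. For the pair, on average the two forming and breaking bonds stand at 52% of their change in bond order.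

B: What of the two bonds that flank C9?

A: The calculation gives a bond order of 1.38 for C9-N7 and a bond order of 1.43 for C9-C6. The bridging oxygen carries a charge of -0.59 e on O2.

B: Now the energies. Under what convention?

A: The convention is this: unless something else is named, an energy here is an electronic energy at B3LYP-D3/TZVP in the gas phase, and a barrier is counted from the reactant as the data set optimised it on its own. The RGD1 data set gives the energies, at B3LYP-D3/TZVP; ours, on the set's geometries, are the bond orders and charges, at B3LYP-D3(BJ)/def2-SVP; the set assigned the saddle point to this reaction with a trained classifier, and it reports no path followed from it at a DFT level. The calculation gives a 51.5 kcal/mol barrier in electronic energy at B3LYP-D3/TZVP in the gas phase (above the reactant as the data set optimised it on its own).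

B: And the two sides against each other?

A: The calculation gives a reaction energy in electronic energy at B3LYP-D3/TZVP in the gas phase (between the molecules of the two sides, each as the data set optimised it on its own) that comes to -35.6 kcal/mol. For the way back it gives a reverse barrier in electronic energy at B3LYP-D3/TZVP in the gas phase (above the product as the data set optimised it on its own) that comes to 87.1 kcal/mol.

B: Then item by item. The forming bond?

A: On C9-O2: the blind forecast of 1.95 Å for C9-O2 at the transition state came out 0.05 Å too long, which counts as a hit.

B: The breaking bond?

A: On C6-O2: the forecast of 1.90 Å for C6-O2 came out 0.09 Å too short, which counts as a hit.

B: The place of the saddle point?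

A: On that: the blind forecast that the transition state would be central holds: the saddle point is central.

B: And the barrier?

A: On the barrier: the blind forecast of 30.0 kcal/mol for the barrier in electronic energy at B3LYP-D3/TZVP in the gas phase (above the reactant as the data set optimised it on its own) came out 21.5 kcal/mol too low.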